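`C/[N:4]=[CH:5]/[C:7](Cl)=[CH:6]\[O:3][SiH:2](C)C`

Two bonds to keep track of: N4-Si2 forms and O3-Si2 breaks, in `C/[N:4]=[CH:5]/[C:7](Cl)=[CH:6]\[O:3][SiH:2](C)C>>C[N:4](/[CH:5]=[C:7](/Cl)[CH:6]=[O:3])[SiH:2](C)C`. The step drawn here, read from left to right, is a 1,5-shift of a silyl group from oxygen to nitrogen. Note to self on the reactant: it is an open chain of five heavy atoms, O3, C6, C7, C5 and N4, with a silyl enol ether at the oxygen end and an imine at the nitrogen end. Si2 is bonded to O3 and carries one hydrogen and two methyl groups. At the other end, N4 carries a methyl group and is double-bonded to C5. C5 and C6 each bear one hydrogen, and C7, between them, bears the chlorine. Inside the chain the drawn bonds change as well: N4-C5 drops to a single bond, C5-C7 rises to a double bond, C7-C6 drops to a single bond, and C6-O3 rises to a double bond. The product is an aldehyde at C6 and a silylated enamine: N4 now bears Si2 beside its methyl group and C5, and O3 bears C6 alone. One level throughout, B3LYP-D3(BJ)/def2-SVP, gas phase, geometries and harmonic frequencies included; in this class one molecule passes through the saddle point; each barrier is taken from the reactant at its lowest located minimum. No vibration is ever at rest; what all of them keep at absolute zero is the zero-point energy, and its change enters the barrier. This step's barrier goes from 4.7 kcal/mol in electronic energy to 5.3 kcal/mol with zero-point energy: by +0.6 kcal/mol. The class is counted over 65 steps: their median correction is +0.5 kcal/mol, and four in five of them fall between +0.3 kcal/mol and +0.8 kcal/mol; the step told here lies inside that range. For a further step of the class: its electronic barrier plus 0.5 kcal/mol, margin 0.3 kcal/mol: enough in at least four of five counted steps. For this step the sum is 5.2 kcal/mol, the computed barrier 5.3 kcal/mol: a gap of 0.1 kcal/mol, inside the margin.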